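`O=C[C@@H:8]([O:3][CH:1]=[CH2:5])[CH:6]=[CH2:4]`

Four different groups sit on C8 in `O=C[C@@H:8]([O:3][CH:1]=[CH2:5])[CH:6]=[CH2:4]>>O=C/[CH:8]=[CH:6]\[CH2:4][CH2:5][CH:1]=[O:3]`: a formyl group, the alkene carbon C6, the ether oxygen O3 and a hydrogen. As drawn, from left to right, this step is a Claisen-type [3,3]-sigmatropic rearrangement of an allyl vinyl or allyl aryl ether, sulfide or amine. The reactant is an ether: O3 links the stereocentre C8 to C1, and C1 is doubly bonded to the methylene end C5. C8 also carries the second alkene of the molecule, in which C6 is doubly bonded to the methylene end C4. The reacting atoms therefore run as one chain, C5, C1, O3, C8, C6, C4. C1 and C6 each bear one hydrogen, and C4 and C5 bear two hydrogens each. The formyl group on C8 is the one substituent on this chain other than hydrogen; its carbon and oxygen carry no labels, and none of its bonds changes. One bond forms and one breaks: C5-C4 forms, joining the two methylene ends, and O3-C8 breaks. C1-O3 rises to a double bond, and C8-C6 rises to a double bond. C5-C1 drops to a single bond, and C6-C4 drops to a single bond. At the saddle point the six reacting atoms form a ring, with the shape boat, and the formyl group on C8 is s-cis to the forming C8-C6 double bond. The product is an open-chain dialdehyde: C1 and O3 now make up a formyl group at one end, and the original formyl group stands on C8 at the other. Two methylene groups, C4 and C5, link C1 to the alkene carbon C6. The alkene of C8 and C6 is drawn cis, with the formyl group and C4 on the same side, and the stereocentre at C8 is gone. Gas phase, electronic energies, barriers from the reactant at its lowest located minimum; the geometries come from B3LYP-D3(BJ)/def2-SVP. The barrier of this step: 26.2 kcal/mol at B3LYP-D3(BJ)/def2-SVP; 35.3 kcal/mol at ωB97M-V/def2-TZVP; the move, +9.1 kcal/mol. Of its class 2,091 steps are computed alike: for them that move has a median of +6.1 kcal/mol, and eight of ten lie between +4.8 kcal/mol and +7.6 kcal/mol: this step lies over the upper end of that span. What to allow for on a next step of this class computed alike: 1.5 kcal/mol around the barrier at B3LYP-D3(BJ)/def2-SVP with the class's median added, as in eight of ten or more of these steps. On this step itself 26.2 kcal/mol with the median added gives 32.3 kcal/mol, 3.0 kcal/mol from the 35.3 kcal/mol at ωB97M-V/def2-TZVP: outside that allowance.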